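In `CC(C)/[CH:3]=[S+:1]/[O-:7].N#Cc1cccc([C:6]#[CH:8])c1>>CC(C)[C@H:3]1[S:1][O:7][CH:8]=[C:6]1c1cccc(C#N)c1`, an isopropyl group sits on C3 of the sulfine, and C3 also carries one hydrogen and a double bond to S1. S1 bears a formal positive charge and is bonded to O7, which bears a formal negative charge. The alkyne is terminal: C8 carries one hydrogen, and C6 carries a phenyl ring with a cyano group in the meta position. The step drawn here, read from left to right, is a 1,3-dipolar cycloaddition of a sulfine (a thiocarbonyl oxide) to an alkyne.

Two new bonds link the two molecules. C3-C6 forms between the sulfine carbon that bears the isopropyl group and the alkyne carbon that bears the aryl ring. O7-C8 forms between the sulfine oxygen and the terminal alkyne carbon. C3-S1 drops to a single bond. C6-C8, a triple bond as drawn, is a double bond in the product. The isopropyl group, the phenyl ring and the cyano group stand outside the list of bonds that change. At the saddle point, C3, S1, O7, C8 and C6 make up a ring of five atoms.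

What is new in `CC(C)[C@H:3]1[S:1][O:7][CH:8]=[C:6]1c1cccc(C#N)c1` is a five-membered ring that holds one sulfur and one oxygen, bonded to each other, and the drawn structure carries no formal charges. C3 is now a stereocentre, bearing its hydrogen, the isopropyl group, S1 and C6. C6 bears the aryl ring, and C8 bears its hydrogen and O7.

Both barriers are electronic energies in the gas phase, counted from the separated molecules, on geometries from B3LYP-D3(BJ)/def2-SVP. This step's barrier reads 21.0 kcal/mol at M06-2X/def2-TZVP and 20.7 kcal/mol at ωB97M-V/def2-TZVP, a move by -0.3 kcal/mol. The 511 steps of its class computed alike show -0.5 kcal/mol in the median for that change, eight of ten between -1.1 kcal/mol and +0.2 kcal/mol: this step lies inside that span. A small median move, -0.5 kcal/mol: on a next step of this class computed alike allow for 0.7 kcal/mol around the barrier at M06-2X/def2-TZVP with the median added: so near the sum came to the barrier at ωB97M-V/def2-TZVP in eight of ten or more of these steps. For this step too the sum came within the allowance: 20.5 kcal/mol, 0.2 kcal/mol from its barrier at ωB97M-V/def2-TZVP.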